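Look first at the groups in `[CH2:3]=[N+:8]=[N-:6].CC(C)(C)O[CH:1]=[C:4](C)C>>CC(C)(C)O[C@H:1]1[CH2:3][N:8]=[N:6][C:4]1(C)C`. The alkene carbon C1 carries the tert-butoxy group through its oxygen, along with one hydrogen, while C4 carries two methyl groups and no hydrogen. At the other reacting end, C3 carries two hydrogens and is tied through N8 to the terminal N6. As drawn, from left to right, this step is a 1,3-dipolar cycloaddition of a diazo compound to an alkene. Partner A is `[CH2:3]=[N+:8]=[N-:6]`, which bears C3, N6 and N8, and partner B is `C[C:4](C)=[CH:1]OC(C)(C)C`, which bears C1 and C4.

Two bonds have to form, C3-C1 and N6-C4, and no bond breaks in the drawing. C1-C4 drops to a single bond, and C3-N8 drops to a single bond. The product is a ring of five atoms: C1, C3, N8, N6 and C4.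

What could be guessed from the groups alone? The forecaster reasoned that the lone pair on oxygen would push electron density onto C4. It reasoned that N6 would be the end of partner A that accepts electrons. The forecaster concluded that N6-C4 would be further along at the transition state, and that C3-C1 would stay longer. The forecaster assumed that both partners would act as electron donors, so that the orbital match should be weak. It concluded that the barrier should be raised by this weak match.

Now to the structure at the top of the climb. The optimised saddle point, a ring of five reacting atoms, has 2.22 Å for C3-C1 and 2.30 Å for N6-C4 at the transition state. The guess that C3-C1 would stay the longer of the two does not hold. The forecast of 2.40 Å for C3-C1 is 0.18 Å longer than the calculated value. On the nitrogen-carbon distance, the forecast of 2.18 Å for N6-C4 is 0.12 Å shorter than the calculated value and counts as a hit.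

Distances give only part of the answer, so the bonding comes next. For that bonding, charges are IAO charges and bond orders are Wiberg bond orders in the IAO basis, at B3LYP-D3(BJ)/def2-SVP. The new bonds stand at a C3-C1 bond order of 0.36 at the transition state and an N6-C4 bond order of 0.28. How far has each new bond come? C3-C1 has made 37% of its change in bond order, and N6-C4 has made 29% of its change in bond order. The blind forecast that N6-C4 would be further along than C3-C1 at the transition state has the numbers leaning against it: they put C3-C1 ahead, though not by enough on every measure for a firm call. Turning to the bonds drawn double in the partners, the same structure has a C1-C4 bond order of 1.50 at the transition state, a C3-N8 bond order of 1.29 and an N8-N6 bond order of 2.26.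

Where does this structure sit between the two ends of the path? The saddle point is early, and the two forming bonds have made 33% of their change in bond order on average at the transition state. The path has a single stage, and the optimised structure has a single imaginary frequency of 508i cm-1.

How high is the climb? For the energies, here the level is ωB97X-D/def2-TZVP//B3LYP-D3(BJ)/def2-SVP in the gas phase, energies are told in electronic energy and a barrier is measured from the complex of the two partners, save where something else is named. The calculation arrives at a barrier of 28.3 kcal/mol in electronic energy above the complex of the two partners at ωB97X-D/def2-TZVP//B3LYP-D3(BJ)/def2-SVP in the gas phase. On the height of that climb, the blind forecast of 19.0 kcal/mol for the barrier in electronic energy above the complex of the two partners at ωB97X-D/def2-TZVP//B3LYP-D3(BJ)/def2-SVP in the gas phase lies 9.3 kcal/mol under the calculated value.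

What does it cost to bend each partner into shape? The electronic distortion energy of partner B at B3LYP-D3(BJ)/def2-SVP in the gas phase, 10.1 kcal/mol, is smaller than that of partner A, 21.3 kcal/mol. The 21.3 kcal/mol of electronic energy to distort partner A, the 10.1 kcal/mol of electronic energy to distort partner B and the electronic interaction energy of -14.0 kcal/mol between them add up to the barrier of 17.4 kcal/mol in electronic energy above the separated molecules at B3LYP-D3(BJ)/def2-SVP in the gas phase.

Where does the step end? It closes with a reaction energy that comes to -29.4 kcal/mol in electronic energy between the minima at the two ends of the path at ωB97X-D/def2-TZVP//B3LYP-D3(BJ)/def2-SVP in the gas phase.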